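The forecaster could see the structures and the bonds that change, and it saw no number from the calculation. It could read no energy, no length and no charge off the drawing. The step as drawn is `C/[N+:3]([CH2-:4])=[CH:1]\[C:9](C)=O.COC[C:7]#[C:2]C>>COC[C:7]1=[C:2](C)[CH2:4][N:3](C)[C@@H:1]1[C:9](C)=O`.

As drawn, from left to right, this step is a 1,3-dipolar cycloaddition of an azomethine ylide to an alkyne.

Partner A is `[CH2-:4]/[N+:3](C)=[CH:1]/[C:9](C)=O`, which bears C1, N3, C4 and C9, and partner B is `C[C:2]#[C:7]COC`, which bears C2 and C7.

What changes on paper? Two new bonds form, C1-C7 and C4-C2. The drawn product holds a five-membered ring with one nitrogen in it. C1 bears the acetyl group and C4 is a bare methylene end. On the alkyne, C2 carries a methyl group and C7 carries a methoxymethyl group. In the transition state studied here, the acetyl carbonyl group is s-cis to the reacting C1-N3 double bond.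

How should the two ends of partner A differ? The forecaster reasoned that unsubstituted C4 would carry most of the negative charge and be the more nucleophilic end, which is probably mistaken, as that charge should lie mainly on C1 and the acetyl oxygen. It expected the acetyl group on C1 to soak up charge and make that end less eager to bond.

How high should the climb be? The forecaster reasoned that the triple bond had no group to activate it and that the acetyl group stabilised the ylide. It concluded that the barrier would be real but not prohibitive.

Where should the transition state sit on the path? The forecaster expected both new bonds to stay long at that point, with C4-C2 the shorter of the two. It argued that a strongly exothermic ring closure would put the transition state on the early side.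

Now the energies. Here the level is ωB97M-V/def2-TZVP//B3LYP-D3(BJ)/def2-SVP in the gas phase, energies are told in electronic energy and a barrier is measured from the complex of the two partners, save where something else is named. The path runs in one stage. The step as a whole comes to a -66.1 kcal/mol reaction energy between the minima at the two ends of the path, in electronic energy at ωB97M-V/def2-TZVP//B3LYP-D3(BJ)/def2-SVP in the gas phase. For the climb, the calculation gives a 10.7 kcal/mol barrier above the complex of the two partners, in electronic energy at ωB97M-V/def2-TZVP//B3LYP-D3(BJ)/def2-SVP in the gas phase. The blind forecast of 14.0 kcal/mol for the barrier in electronic energy above the complex of the two partners at ωB97M-V/def2-TZVP//B3LYP-D3(BJ)/def2-SVP in the gas phase was 3.3 kcal/mol too high.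

Which pair of frontier orbitals stands closer? The two partners start with the HOMO of partner A at -5.2 eV at B3LYP-D3(BJ)/def2-SVP and the LUMO of partner A at -1.5 eV at B3LYP-D3(BJ)/def2-SVP, against the HOMO of partner B at -7.0 eV at B3LYP-D3(BJ)/def2-SVP and the LUMO of partner B at 0.8 eV at B3LYP-D3(BJ)/def2-SVP. The gap from the HOMO of partner B to the LUMO of partner A at B3LYP-D3(BJ)/def2-SVP, 5.5 eV, is smaller than the gap from the HOMO of partner A to the LUMO of partner B at B3LYP-D3(BJ)/def2-SVP, 6.0 eV.

What do the new bonds look like at the saddle point? The optimised structure has C1-C7 at 2.52 Å at the transition state. The forecast of 2.50 Å for C1-C7 was 0.02 Å too short, which counts as a hit.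

On the other side of the ring, the same structure has C4-C2 at 2.26 Å. The forecast of 2.25 Å for C4-C2 was 0.01 Å too short, which counts as a hit.

For scale, the finished ring has C1-C7 at 1.52 Å at the product end of the path and C4-C2 at 1.51 Å.

Which way has charge moved between the partners? Charges are IAO charges and bond orders are Wiberg bond orders in the IAO basis, at B3LYP-D3(BJ)/def2-SVP. Partner A has given up 0.09 e of charge at the transition state, and partner B has taken up 0.09 e of charge at the transition state.

What has happened to the bonds already in place? The triple bond of the alkyne shows a bond order of 2.49 for C7-C2 at the transition state. In partner A the computed structure has a bond order of 1.38 for C4-N3 and a bond order of 1.17 for C1-C9.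

How far have the new bonds come? The saddle point carries a bond order of 0.20 for C1-C7 and a bond order of 0.29 for C4-C2. C1-C7 has made 20% of its change in bond order, and C4-C2 has made 28% of its change in bond order. On average the two forming bonds stand at 24% of their change in bond order. The blind forecast that the transition state would be early holds: this is an early transition state.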